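`c1cc([SiH2:6][CH2:4][C:3]#[N:8])ccn1`

In the reactant, Si6 carries two hydrogens and a pyridine ring, bound at the ring carbon opposite the ring nitrogen, and its fourth bond goes to the methylene carbon C4. C4 is joined in turn to C3, the carbon of the cyano group, whose nitrogen is N8. The reaction as drawn is `c1cc([SiH2:6][CH2:4][C:3]#[N:8])ccn1>>c1cc([SiH2:6][N:8]=[C:3]=[CH2:4])ccn1`. The bond Si6-N8 forms and the bond Si6-C4 breaks. In the drawn structures, C4-C3 rises to a double bond, and the triple bond C3-N8 drops to a double bond. The step drawn here, read from left to right, is a 1,3 shift of silicon from carbon to nitrogen in alpha-silyl nitriles.

From these structures, one would expect a transition state with silicon bonded at once to C4 and N8. The forecaster reasoned that the lone pair on N8 would point toward silicon (mistakenly, since in the nitrile it points outward along the C3-N8 axis, away from silicon) and that silicon would tolerate a bridging arrangement because it readily expands its coordination. It expected Si6-N8 to form ahead of the break of Si6-C4, with silicon reaching toward N8, turning five-coordinate in character and only then letting go of C4. The forecaster judged that the ketenimine would be less stable than the nitrile and would push the transition state toward the product. It reasoned that the concerted reorganisation would keep the transition state near the middle of the path. The forecaster expected the barrier to come from poor orbital overlap and the loss of the strong triple bond, and it expected the hypervalency of silicon to reduce it somewhat. A single concerted stage through one transition state should follow, with no intermediate.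

For the path itself, bond orders are Wiberg bond orders in the IAO basis. Unless the sentence names something else, read every energy as electronic energy at B3LYP-D3(BJ)/def2-SVP in the gas phase and every barrier as measured from the minimum at the reactant end of the path. The atoms to watch on the way up are Si6, C4 and N8: at 26% of the stretch of the path in which the bonds change, the electronic energy at B3LYP-D3(BJ)/def2-SVP in the gas phase is 46.0 kcal/mol above the minimum at the reactant end of the path, with Si6-N8 at 2.42 Å (bond order 0.10), Si6-C4 at 2.23 Å (0.54).

Where does the transition state lie on this stretch? 41% of the stretch of the path in which the bonds change lies before the transition state. How high does it stand? The calculation gives a 51.6 kcal/mol barrier at ωB97M-V/def2-TZVP//B3LYP-D3(BJ)/def2-SVP in the gas phase, in electronic energy, above the minimum at the reactant end of the path and a 54.7 kcal/mol barrier at B3LYP-D3(BJ)/def2-SVP in the gas phase, in electronic energy, above the minimum at the reactant end of the path. The blind forecast of 37.0 kcal/mol for the barrier in electronic energy above the minimum at the reactant end of the path at B3LYP-D3(BJ)/def2-SVP in the gas phase proved 17.7 kcal/mol too low.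

How far have the two bonds at silicon moved at that saddle point? The blind forecast that the transition state would be central holds: the two forming and breaking bonds have made 49% of their change in bond order at the transition state, on average: by that measure (under 40% early, over 60% late) it is central; where it lies on the way, in per cent of the stretch, is another measure. Do they change together or one after the other? The blind forecast that Si6-N8 would change before Si6-C4 along the path is one that the bond orders lean against: they put the break of Si6-C4 ahead, though not by enough on every measure for a firm call. As for the shape of the profile, the forecast that the path would run in one stage holds: the path runs in one stage.

Beyond the transition state, attention returns to Si6 and its two partners, N8 and C4: at 51% of the stretch of the path in which the bonds change, the electronic energy at B3LYP-D3(BJ)/def2-SVP in the gas phase is 50.8 kcal/mol above the minimum at the reactant end of the path, with Si6-N8 at 2.04 Å (bond order 0.42), Si6-C4 at 2.57 Å (0.12). The point at 51% of that stretch is not the path's end: its energy stands 42.3 kcal/mol above the minimum at the product end of the path. The step carries a reaction energy of 8.5 kcal/mol at B3LYP-D3(BJ)/def2-SVP in the gas phase, in electronic energy, between the minima at the two ends of the path.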